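`CO[C:8](C)=[C:9]=O.C1CC1[CH:1]=[O:5]>>CO[C@:8]1(C)[C:9](=O)[O:5][C@@H:1]1C1CC1`

`CC(C)[C:8](C)=[C:9]=O.C1CC1[CH:1]=[O:5]>>CC(C)[C@@:8]1(C)[C:9](=O)[O:5][C@H:1]1C1CC1`

Taken from left to right as drawn, the one reaction is a [2+2] cycloaddition of a ketene with a carbonyl compound to a beta-lactone and so is the other.

The methoxy member and the isopropyl member differ in a single group, the one on C8: a methoxy group in the former, an isopropyl group in the latter. The left-hand side of each reaction holds two separate molecules. One is a ketene, with C8 doubly bonded to C9 and C9 doubly bonded to its oxygen. The other, the same in both members, is an aldehyde whose carbonyl carbon C1 bears a cyclopropyl ring and is doubly bonded to O5. The right-hand side of each reaction holds one molecule, a beta-lactone with the four-membered ring C8, C9, O5, C1. Two bonds are new on that side: C8-C1 forms and C9-O5 forms. Two drawn double bonds are gone: C8-C9 drops to a single bond, and C1-O5 drops to a single bond. The changed group is attached directly to C8, an atom whose bonds change, on both sides of the reaction. On the left-hand side C8 is the ketene carbon bonded to C9; on the right-hand side C8 is a ring carbon bonded to C9 and C1, and the changed group is a substituent on the ring.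

The reaction energies compared are electronic ones, for the gas phase; reactants and products keep the structures optimised at B3LYP-D3(BJ)/def2-SVP, at whichever level their energy is computed; two reaction energies within 1.0 kcal/mol of each other are too close to call; otherwise the more negative one is named as the lower; one definition serves both members: right-hand side less left-hand side, taken between the separate, relaxed molecules of the two sides.

At B3LYP-D3(BJ)/def2-SVP the methoxy member shows a reaction energy of -39.4 kcal/mol, the isopropyl member one of -31.4 kcal/mol; the two differ by 8.0 kcal/mol, with the methoxy member the lower.

The methoxy member's reaction energy at ωB97M-V/def2-TZVP amounts to -41.3 kcal/mol, the isopropyl member's to -32.9 kcal/mol; the difference comes to 8.4 kcal/mol, and the lower value belongs to the methoxy member.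

Run the isopropyl member's reaction forwards and the methoxy member's backwards, on paper: the energy of that exchange is the isopropyl member's reaction energy less the methoxy member's.

Putting ωB97M-V/def2-TZVP in place of B3LYP-D3(BJ)/def2-SVP shifts the methoxy member's reaction energy by -1.9 kcal/mol and the isopropyl member's by -1.5 kcal/mol; that takes the difference from +8.0 kcal/mol to +8.4 kcal/mol: a change of 0.4 kcal/mol.

The count for this class covers 461 pairs built from 357 reactions: a reaction energy shifts by 0.8 kcal/mol in the median, a difference by 0.4 kcal/mol (sizes only); eight in ten differences change by 0.9 kcal/mol at most; ranking is possible at B3LYP-D3(BJ)/def2-SVP for 393 pairs: at ωB97M-V/def2-TZVP the ranking comes out the same in 382, opposite in none, too close to call in 11; that count includes this pair.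

If the pair is a new one of this class, carry the difference at B3LYP-D3(BJ)/def2-SVP over unchanged; eight times out of ten the difference at ωB97M-V/def2-TZVP lies within 0.9 kcal/mol of that; the ranking is kept in 382 of 393 ranked pairs; single reaction energies are shifted at least twice as much, 0.8 kcal/mol against 0.4 kcal/mol in the median; what is measured is the change of level, not the error of either level.

The rule, applied to this pair, misses by 0.4 kcal/mol, within the 0.9 kcal/mol allowed; the methoxy member stays the lower member, at B3LYP-D3(BJ)/def2-SVP and at ωB97M-V/def2-TZVP.

How often such an estimate holds was counted on some computed cases of the class; for further cases it may hold less often.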